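`Clc1ccccc1[N:4]=[N+:5]=[N-:3].C[Se][CH:9]=[CH2:2]`

What does the 3-cyanophenyl group on N4, in place of the 2-chlorophenyl group, do to the barrier and the transition state of this aryl azide cycloaddition onto methyl vinyl selenide?

The 2-chlorophenyl member is drawn as `Clc1ccccc1[N:4]=[N+:5]=[N-:3].C[Se][CH:9]=[CH2:2]>>C[Se][C@@H:9]1[N:3]=[N:5][N:4](c2ccccc2Cl)[CH2:2]1`, and the azide of the other member is `N#Cc1cccc([N:4]=[N+:5]=[N-:3])c1`. The aryl ring sits directly on N4, the azide nitrogen that bonds to C2. The selenium, with its methyl group, sits on C9, the carbon that bonds to N3. Two bonds form, N4-C2 and N3-C9, and they close a ring of five atoms. In the 2-chlorophenyl member the chlorine stands on the ring carbon adjacent to the carbon bound to N4. In the 3-cyanophenyl member the cyano group stands on a meta carbon, two ring bonds away from that carbon. Neither group sits on a reacting atom.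

The forecaster reasoned that the selenium lone pair would raise the occupied frontier orbital of the alkene. It expected the barrier to depend chiefly on how low the empty frontier orbital of the azide would sit. The forecaster judged that the cyano group would drain the aryl ring more strongly than the chlorine. It reasoned that the ortho chlorine would also weaken the communication between ring and azide. It expected the 3-cyanophenyl member to have the lower barrier and guessed a size for the gap.

The level is ωB97M-V/def2-TZVP//B3LYP-D3(BJ)/def2-SVP in the gas phase, the energies are given in electronic energy and a barrier is counted from the separated molecules, unless something else is named. The blind forecast that the 3-cyanophenyl member would have the lower barrier does not hold: the barrier in electronic energy above the separated molecules at ωB97M-V/def2-TZVP//B3LYP-D3(BJ)/def2-SVP in the gas phase for the 3-cyanophenyl member, 20.9 kcal/mol, is higher than that for the 2-chlorophenyl member, 18.9 kcal/mol. On the size of the gap, the blind forecast of 1.5 kcal/mol for the gap by which the 3-cyanophenyl member would lie below the other, both barriers taken in electronic energy above the separated molecules at ωB97M-V/def2-TZVP//B3LYP-D3(BJ)/def2-SVP in the gas phase, came out 3.5 kcal/mol too large. For the change asked about, the barrier in electronic energy above the separated molecules at ωB97M-V/def2-TZVP//B3LYP-D3(BJ)/def2-SVP in the gas phase of the 2-chlorophenyl member lies 2.0 kcal/mol below that of the 3-cyanophenyl member.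

Now the transition state of each member. The aryl ring stands on N4, and the bond to ask about is N4-C2, set beside N3-C9 at the other end of the azide. N4-C2 at the transition state of the 2-chlorophenyl member, 2.10 Å, is shorter than N3-C9, 2.14 Å. N4-C2 at the transition state of the 3-cyanophenyl member, 2.12 Å, is shorter than N3-C9, 2.16 Å. Bond orders are Wiberg bond orders in the IAO basis, at B3LYP-D3(BJ)/def2-SVP. Read by bond order, N3-C9 and N4-C2 are about equally far along at the transition state of the 2-chlorophenyl member. Across the pair, the two members are about the same in the N4-C2 distance, the N3-C9 distance, the mean share of their change in bond order that the two forming bonds have made and the synchronicity, all at the transition state. For the position on the path, the transition state is early in both members.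

The step ends in the product ring, and the reaction energy in electronic energy between the separate, relaxed molecules of the two sides at ωB97M-V/def2-TZVP//B3LYP-D3(BJ)/def2-SVP in the gas phase for the 3-cyanophenyl member, -31.4 kcal/mol, and that for the 2-chlorophenyl member, -30.7 kcal/mol, are about the same. Last comes the pair of barriers from the geometry calculation itself. The barrier in electronic energy above the separated molecules at B3LYP-D3(BJ)/def2-SVP in the gas phase for the 3-cyanophenyl member, 14.7 kcal/mol, and that for the 2-chlorophenyl member, 14.1 kcal/mol, are about the same.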